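`Cl/[CH:1]=[CH:3]/[CH:4]=[CH2:7].O=C/[CH:5]=[CH:6]/Cl`

Six carbon atoms make up the ring in which the bonds change: C1, C3, C4 and C7 of the diene `Cl/[CH:1]=[CH:3]/[CH:4]=[CH2:7]`, and C5 and C6 of its partner `O=C/[CH:5]=[CH:6]/Cl`. C7-C5 forms and C1-C6 forms, and the six-membered carbocycle of `O=C[C@@H:5]1[CH2:7][CH:4]=[CH:3][C@@H:1](Cl)[C@H:6]1Cl` closes. Within the diene, C7-C4 drops to a single bond, C3-C1 drops to a single bond, and C4-C3 rises to a double bond. In the aldehyde, C5-C6 drops to a single bond. The diene reacts in its s-cis shape, and the saddle point treated here is the exo one.

How high does this saddle point lie? The question needs a convention to be settled beforehand, and here the level is ωB97M-V/def2-TZVP//B3LYP-D3(BJ)/def2-SVP in the gas phase and the energies are given in electronic energy, unless something else is named; a barrier is counted from the separated molecules. On these terms the calculation arrives at a barrier in electronic energy above the separated molecules at ωB97M-V/def2-TZVP//B3LYP-D3(BJ)/def2-SVP in the gas phase that comes to 18.7 kcal/mol.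

From where else can the climb be counted? The two molecules form a complex on the way to the ring, and that complex is a starting point of its own. For the same saddle point the calculation then finds a barrier in electronic energy above the complex of the two partners at ωB97M-V/def2-TZVP//B3LYP-D3(BJ)/def2-SVP in the gas phase that comes to 19.9 kcal/mol.

How wide is the gap between the two starting points at the level that supplied the geometries? There, counted from the complex of the two partners the barrier in electronic energy at B3LYP-D3(BJ)/def2-SVP in the gas phase is 4.0 kcal/mol higher than counted from the separated molecules. One caution: in a basis of this size each partner borrows the other's basis functions once the two are close, which lowers the complex and the transition state by a few kcal/mol against the separated molecules (basis-set superposition).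

What do other levels make of the same geometries? Set side by side, keeping the structures of the saddle point and of the minima on both sides as B3LYP-D3(BJ)/def2-SVP gave them, the barrier in electronic energy above the separated molecules in the gas phase is 11.9 kcal/mol at B3LYP-D3(BJ)/def2-SVP, 16.6 kcal/mol at B3LYP-D3(BJ)/def2-TZVP, 15.1 kcal/mol at M06-2X/6-311+G(d,p), 18.1 kcal/mol at M06-2X/def2-TZVP and 18.7 kcal/mol at ωB97M-V/def2-TZVP.

How does each stand against the level of the geometries? With the functional kept, going from B3LYP-D3(BJ)/def2-SVP to B3LYP-D3(BJ)/def2-TZVP//B3LYP-D3(BJ)/def2-SVP, in electronic energy in the gas phase, raises the barrier, counted from the separated molecules, by 4.7 kcal/mol. With the other functional, going from B3LYP-D3(BJ)/def2-SVP to M06-2X/6-311+G(d,p)//B3LYP-D3(BJ)/def2-SVP, in electronic energy in the gas phase, raises the barrier, counted from the separated molecules, by 3.1 kcal/mol. In its second basis, going from B3LYP-D3(BJ)/def2-SVP to M06-2X/def2-TZVP//B3LYP-D3(BJ)/def2-SVP, in electronic energy in the gas phase, raises the barrier, counted from the separated molecules, by 6.2 kcal/mol.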